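The question is how high the barrier of the step `[CH2:6]=[S+:1][O-:7].C[C:2](C)=[CH:9]C(F)F>>C[C:2]1(C)[O:7][S:1][CH2:6][C@H:9]1C(F)F` stands, and how that number depends on where the count starts and on the level of theory. In `[CH2:6]=[S+:1][O-:7]`, the methylene carbon C6 is double-bonded to S1, and S1 carries O7; S1 bears a formal positive charge and O7 a formal negative one. In `C[C:2](C)=[CH:9]C(F)F`, C2 carries two methyl groups, and C9 carries a hydrogen and a difluoromethyl group. C6-C9 and O7-C2 form, and the five atoms C2, O7, S1, C6 and C9 close a ring. The step drawn here, read from left to right, is a 1,3-dipolar cycloaddition of a sulfine (a thiocarbonyl oxide) to an alkene.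

The forecaster expected the difluoromethyl group to speed the addition somewhat by lowering the frontier orbital energies of the alkene. It expected the new quaternary centre at C2 to cost energy. The forecaster concluded that the barrier should come from a balance of these two effects. The forecaster expected a clearly negative reaction energy from trading the alkene pi bond and the formal dipole for two new single bonds. It expected the weak sulfur-oxygen single bond and the quaternary carbon to trim that energy.

For all that comes next, energies are given in electronic energy at ωB97M-V/def2-TZVP//B3LYP-D3(BJ)/def2-SVP in the gas phase, unless something else is named, and a barrier is counted from the separated molecules. The transition state computed for this step is the exo one. The saddle point stands at a barrier of 17.1 kcal/mol in electronic energy above the separated molecules at ωB97M-V/def2-TZVP//B3LYP-D3(BJ)/def2-SVP in the gas phase. The blind forecast of 21.0 kcal/mol for the barrier in electronic energy above the separated molecules at ωB97M-V/def2-TZVP//B3LYP-D3(BJ)/def2-SVP in the gas phase was 3.9 kcal/mol too high.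

Moving the start of the count gives a barrier of 23.1 kcal/mol in electronic energy above the complex of the two partners at ωB97M-V/def2-TZVP//B3LYP-D3(BJ)/def2-SVP in the gas phase. The distance between the two starting points can also be stated on its own. Counted from the complex of the two partners the barrier in electronic energy at B3LYP-D3(BJ)/def2-SVP in the gas phase is 10.4 kcal/mol higher than counted from the separated molecules. Keep basis-set superposition in mind: with a double-zeta basis, partners that sit close use each other's basis functions, so the complex and the saddle point both come out a few kcal/mol too low relative to the separated molecules.

The level of theory is the next thing to vary. Keeping the structures of the saddle point and of the minima on both sides as B3LYP-D3(BJ)/def2-SVP gave them, the barrier in electronic energy above the separated molecules in the gas phase is 6.2 kcal/mol at B3LYP-D3(BJ)/def2-SVP, 6.9 kcal/mol at B3LYP-D3(BJ)/6-31G(d), 14.9 kcal/mol at B3LYP-D3(BJ)/def2-TZVP and 17.1 kcal/mol at ωB97M-V/def2-TZVP. Set against the level of the geometries, in electronic energy in the gas phase, the change from B3LYP-D3(BJ)/def2-SVP to B3LYP-D3(BJ)/6-31G(d)//B3LYP-D3(BJ)/def2-SVP moves the barrier, counted from the separated molecules, by 0.7 kcal/mol, which counts as about the same. In electronic energy in the gas phase, the change from B3LYP-D3(BJ)/def2-SVP to B3LYP-D3(BJ)/def2-TZVP//B3LYP-D3(BJ)/def2-SVP raises the barrier, counted from the separated molecules, by 8.8 kcal/mol.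

Where the step leads is the last question. The path ends with a reaction energy of -32.7 kcal/mol in electronic energy between the minima at the two ends of the path at ωB97M-V/def2-TZVP//B3LYP-D3(BJ)/def2-SVP in the gas phase. The geometry's own level shows a reaction energy of -37.5 kcal/mol in electronic energy between the minima at the two ends of the path at B3LYP-D3(BJ)/def2-SVP in the gas phase. The two sides as relaxed molecules show a reaction energy of -39.2 kcal/mol in electronic energy between the separate, relaxed molecules of the two sides at ωB97M-V/def2-TZVP//B3LYP-D3(BJ)/def2-SVP in the gas phase. The blind forecast of -27.0 kcal/mol for the reaction energy in electronic energy between the separate, relaxed molecules of the two sides at ωB97M-V/def2-TZVP//B3LYP-D3(BJ)/def2-SVP in the gas phase was 12.2 kcal/mol too high.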